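`COC(=O)[c:3]1c(=O)o[cH:7][cH:9][cH:8]1.O=[N+]([O-])[CH:2]=[CH2:5]`

Which bonds have to be made and which broken between C3, C2, C7 and C5 in `COC(=O)[c:3]1c(=O)o[cH:7][cH:9][cH:8]1.O=[N+]([O-])[CH:2]=[CH2:5]>>COC(=O)[C@:3]12C(=O)O[C@H:7]([CH:9]=[CH:8]1)[CH2:5][C@@H:2]2[N+](=O)[O-]`? As drawn, from left to right, this step is a Diels-Alder reaction of a 2-pyrone with an alkene. Two bonds form, C3-C2 and C7-C5. What are the two molecules? The pyrone, `COC(=O)[c:3]1[cH:8][cH:9][cH:7]oc1=O`, is a six-membered ring of five carbons and one oxygen: you can walk it from C3 through the ring carbonyl carbon to the ring oxygen, then on to C7, C9 and C8 and back to C3. C3 carries a methyl ester group and has no hydrogen. C7 bears the ring oxygen and one hydrogen, and C8 and C9 each bear one hydrogen. The partner, `[CH2:5]=[CH:2][N+](=O)[O-]`, is a two-carbon alkene: C2 bears the nitro group and one hydrogen, and C5 is a methylene end. What happens to the other bonds? No bond breaks in the drawing. C3-C8 drops to a single bond, C9-C7 drops to a single bond, C8-C9 rises to a double bond, and C2-C5 drops to a single bond. What is new in the product, `COC(=O)[C@:3]12[CH:8]=[CH:9][C@H:7]([CH2:5][C@@H:2]1[N+](=O)[O-])OC2=O`? It has a new six-membered ring of C3, C2, C5, C7, C9 and C8, spanned between C3 and C7 by the lactone bridge. C3 now bears the ester group, the lactone carbonyl, C8 and C2. C7 bears the lactone oxygen, one hydrogen, C9 and C5. On geometries from B3LYP-D3(BJ)/def2-SVP throughout: electronic energies in the gas phase, with barriers from the separated molecules. -11.7 kcal/mol: by so much this step's barrier moves from B3LYP/def2-SVP, 21.0 kcal/mol, to B3LYP-D3(BJ)/def2-SVP, 9.3 kcal/mol. That move has a median of -12.4 kcal/mol in its class (180 steps computed alike) and runs from -13.5 kcal/mol to -11.0 kcal/mol in eight of ten: this step lies inside that span. Take the barrier at B3LYP/def2-SVP of a next step computed alike and add the median of its class; the barrier at B3LYP-D3(BJ)/def2-SVP should lie within 1.4 kcal/mol of that: it held in eight of ten or more of these steps. If nothing is added, this step's barrier at B3LYP/def2-SVP is 11.7 kcal/mol off the one at B3LYP-D3(BJ)/def2-SVP; the sum with the median, 8.6 kcal/mol, is 0.7 kcal/mol off, within the allowance. The 180 steps counted include this step.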